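Bonds to make and break in `C[N:9]1C[C:8](C#N)=[N:1][C:6]1=O>>C[N:9]1C[C:8]1(C#N)[N:1]=[C:6]=O`: N9-C8 forms and N9-C6 breaks. What changes in this step is this: a carbon-nitrogen bond forms, a carbon-nitrogen bond breaks, a carbon-nitrogen single bond becomes a double bond and a carbon-nitrogen double bond becomes a single bond; the class of this step holds steps that start from one molecule, taken from a public data set and computed anew, that share one pattern of such changes with it. In the steps of one class the same bonds change and the same ones share an atom; the members have at most 10 non-hydrogen atoms.

Reading the reactant for my notes: it is one five-membered ring, running N9, C6, N1, C8 and a methylene carbon that closes back onto N9. N9 carries a methyl group and has single bonds to C6 and to that methylene carbon. C6 is a carbonyl carbon, with a double bond to oxygen and single bonds to N9 and N1. N1 bears no hydrogen and no substituent; it is the ring's imine nitrogen, double-bonded to C8. C8 carries the cyano group and is also bonded to the methylene carbon. Only that methylene carbon separates N9 from C8 on one side of the ring. C8-N1 drops to a single bond and C6-N1 rises to a double bond. At the saddle point the reacting atoms N9, C8, N1 and C6 form a ring of four atoms. The product is an aziridine: its new three-membered ring holds N9, C8 and the methylene carbon, and C8 now bears the cyano group and N1, the nitrogen of a new isocyanate group in which C6 is double-bonded to both N1 and oxygen.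

The geometries come from B3LYP-D3(BJ)/def2-SVP; the barriers, electronic energies in the gas phase, count from the minimum at the reactant end of the path. This step's barrier is 68.9 kcal/mol at M06-2X/def2-TZVP and 68.8 kcal/mol at ωB97M-V/def2-TZVP: it moves by -0.1 kcal/mol. The 116 steps of its class computed alike show -1.6 kcal/mol in the median for that change, eight of ten between -2.4 kcal/mol and -0.6 kcal/mol: this step lies over the upper end of that span. For a next step computed alike expect the barrier at ωB97M-V/def2-TZVP within 1.0 kcal/mol of its barrier at M06-2X/def2-TZVP plus the class's median: of the steps counted, eight of ten or more bear that out. With nothing added this step's barriers at M06-2X/def2-TZVP and at ωB97M-V/def2-TZVP lie 0.1 kcal/mol apart; once the median is added the distance is 1.5 kcal/mol (the sum: 67.3 kcal/mol): outside the allowance; on this step the median added makes the miss larger, not smaller. This step belongs to the 116 steps counted.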